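Notes to self, on one step: `CC(=O)N[c:3]1o[cH:1][cH:8][cH:7]1.c1coc(C[CH:4]=[O:2])c1>>CC(=O)N[C@@:3]12O[C@@H:1]([CH:8]=[CH:7]1)[C@H:4](Cc1ccco1)[O:2]2`.

The forecaster's first thought was that the acetamido group on C3 should govern how the two new bonds form. The step drawn here, read from left to right, is a hetero-Diels-Alder reaction of a diene with a heterodienophile. Partner A is `CC(=O)N[c:3]1[cH:7][cH:8][cH:1]o1`, which bears C1, C3, C7 and C8, and partner B is `[O:2]=[CH:4]Cc1ccco1`, which bears O2 and C4. C1 and C3 are the ring carbons on either side of the ring oxygen, and C3 carries the acetamido nitrogen. C4 is the aldehyde carbon and O2 its oxygen. C1-C4 and C3-O2 form, C4-O2 drops to a single bond and C8-C7 rises to a double bond, so the ring oxygen ends up as a bridge.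

The forecaster reasoned that the nitrogen lone pair should push electron density through the ring to C1. It concluded that C1 would be the nucleophilic end and would attack the electrophilic carbon C4 first. Positive charge should then collect at C3 beside the nitrogen, and O2 should take on alkoxide-like charge. The forecaster inferred that C3-O2 would form considerably later and would be much longer at the saddle point. It pictured the new carbon-carbon bond as fairly developed at that point. The forecaster judged the transition state central overall because one advanced bond and one barely started bond should balance out.

For the barrier, the forecaster argued that joining two molecules should cost translational and rotational entropy. It also thought the ring would pay for giving up its own stabilization. Against both costs, the forecaster expected the pairing of an electron-rich ring with an electrophilic carbonyl to lower the electronic barrier.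

Now the calculation, which locates a saddle point with a single imaginary frequency of 381i cm-1. The optimised structure has a C1-C4 distance of 1.80 Å at the transition state. The forecast of 2.05 Å for C1-C4 came out 0.25 Å too long. On the carbon-oxygen side, the computed distance is a C3-O2 distance of 2.12 Å. The forecast of 2.70 Å for C3-O2 came out 0.58 Å too long.

A note on terms: by bond order is meant the Wiberg bond order in the IAO basis, by charge the IAO charge, at B3LYP-D3(BJ)/def2-SVP. How far has each new bond come? The saddle point carries a C1-C4 bond order of 0.64 at the transition state and a C3-O2 bond order of 0.27. C1-C4 stands at 68% of its change in bond order, and C3-O2 stands at 31% of its change in bond order. On average the two forming bonds stand at 50% of their change in bond order. The blind forecast that the transition state would be central holds: the saddle point is central. The path has a single stage, and along the path C3-O2 lags behind C1-C4. The imaginary mode tells its part of this too: C1-C4 makes up 62% of the stretching of the two forming bonds in the imaginary mode, and C3-O2 makes up 38% of the stretching of the two forming bonds in the imaginary mode.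

Last question: how high is the climb? Unless something else is named, an energy here is a free energy (harmonic, 1 atm) at ωB97M-V/def2-TZVP on geometries from B3LYP-D3(BJ)/def2-SVP in the gas phase and a barrier is counted from the separated molecules. Splitting the electronic climb into its parts, the 27.3 kcal/mol of electronic energy to distort partner A, the 22.9 kcal/mol of electronic energy to distort partner B and the electronic interaction energy of -35.1 kcal/mol between them add up to the barrier of 15.1 kcal/mol in electronic energy above the separated molecules at B3LYP-D3(BJ)/def2-SVP in the gas phase. Turning to free energy, the barrier in free energy (harmonic, 1 atm) above the separated molecules in the gas phase, always with the saddle point and the minima on both sides as optimised at B3LYP-D3(BJ)/def2-SVP, comes to 30.8 kcal/mol at B3LYP-D3(BJ)/def2-SVP, 29.6 kcal/mol at PBE0-D3(BJ)/def2-TZVP, 33.1 kcal/mol at ωB97X-D/6-311+G(d,p), 35.0 kcal/mol at ωB97X-D/def2-TZVP and 32.2 kcal/mol at ωB97M-V/def2-TZVP. The blind forecast of 26.0 kcal/mol for the barrier in free energy (harmonic, 1 atm) above the separated molecules at ωB97M-V/def2-TZVP//B3LYP-D3(BJ)/def2-SVP in the gas phase came out 6.2 kcal/mol too low.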